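`N/[C:5](=[CH:1]/[CH3:2])[CH:4](O)[CH3:8]`

An amino group sits on C5 and a hydroxyl group on the neighbouring C4. C1, double-bonded to C5, bears the methyl carbon C2, and C4 bears another methyl carbon, C8, and one hydrogen. One molecule goes in and two come out: `N/[C:5](=[CH:1]/[CH3:2])[CH:4](O)[CH3:8]>>N/[C:5]([CH:1]=[CH2:2])=[CH:4]\O.[CH4:8]`.

The bonds that change in this step: a carbon-hydrogen bond forms, a carbon-carbon bond breaks, a carbon-hydrogen bond breaks, two carbon-carbon single bonds become double bonds and a carbon-carbon double bond becomes a single bond; the members of its class, steps that start from one molecule, drawn from two public data sets and recomputed here, share this pattern. The sorting looks at the changing bonds and at which of them share an atom, at nothing beyond in the molecule; the members hold up to 9 non-hydrogen atoms.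

Which hydrogen changes its carbon? H2 stands on the methyl carbon C2 in the reactant and on C8 in the product: C2-H2 breaks and C8-H2 forms.

What becomes of C8? The C4-C8 bond breaks, and C8 with H2 leaves as methane, `C`.

What becomes of the double bond at C1? C5-C1 drops to a single bond, and C2-C1 and C4-C5 each rise to a double bond. The new diene, `[CH2:2]=[CH:1]/[C:5](N)=[CH:4]/O`, carries the amino and hydroxyl groups on the two carbons of C4-C5 and ends in a methylene group at C2.

Which atoms take part at the saddle point? H2, C2, C1, C5, C4 and C8 form a ring of six atoms there.

The two barriers told here count from the minimum at the reactant end of the path; in this class one molecule passes through the saddle point; all at B3LYP-D3(BJ)/def2-SVP in the gas phase, the geometries and harmonic frequencies too. The energy that vibrations keep at absolute zero, the zero-point energy, differs between starting point and saddle point: that difference is added to the electronic barrier. With zero-point energy the barrier of this step reads 64.5 kcal/mol, in electronic energy 68.9 kcal/mol: they differ by the correction, -4.4 kcal/mol. -4.6 kcal/mol is the median correction over 30 of the class's steps, and -5.7 kcal/mol to -3.9 kcal/mol holds four in five of them; the step told here lies inside that range. To estimate a further step of this class, take 4.6 kcal/mol off its electronic barrier and expect to be within 1.1 kcal/mol, as for at least four in five counted steps. Here: 64.3 kcal/mol with the median correction, 64.5 kcal/mol by the calculation: 0.2 kcal/mol apart, inside the margin. B3LYP-D3(BJ)/def2-SVP puts this step's electronic barrier too low: on the same geometries ωB97M-V/def2-TZVP gives 77.7 kcal/mol.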